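A: The forecaster had the drawn structures and the list of bonds that change, and it had no number of the calculation: no energy, no length, no bond order. The step as drawn is `C[C:8](=[O:9])[N:3](C)[SiH2:6]c1c(F)c(F)c(F)c(F)c1F>>C/[C:8]([O:9][SiH2:6]c1c(F)c(F)c(F)c(F)c1F)=[N:3]\C`.

B: What has moved between the two sides?

A: As drawn, from left to right, this step is a 1,3-shift of a silyl group from nitrogen to oxygen.

B: Read it off the drawing for me.

A: On the left Si6 is bonded to N3, which also carries a methyl group and the carbon C8. C8 bears a second methyl group and a double bond to O9. On the right Si6 is bonded to O9. Si6-O9 forms and Si6-N3 breaks, N3-C8 rises to a double bond, and C8-O9 drops to a single bond. The pentafluorophenyl ring and the two hydrogens stay on Si6 on both sides.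

B: What shape did the forecaster give the passage from one side to the other?

A: The forecaster pictured a cyclic transition state holding Si6, N3, C8 and O9. It pictured silicon expanding its coordination there, and mistakenly put both N3 and O9 in the apical positions, though so small a ring lets at most one of them be apical.

B: And how even would the shift be?

A: The forecaster mistakenly reasoned that both bonds to silicon would be of similar strength, though a silicon-oxygen single bond is as a rule markedly stronger than a silicon-nitrogen one. It reasoned that the two ends should lie close in energy. From that it expected a central transition state.

B: Which lengths would go with that?

A: Both bonds that the forecaster took to be apical should be stretched at the saddle point by a similar proportion.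

B: And the height of the pass?

A: The forecaster argued that the pentafluorophenyl group would draw electron density from silicon and make it more electrophilic. It expected the aryl group to help silicon accept the extra contact, and that should keep the barrier down.

B: Now the calculation. Is there a true saddle point between the two ends?

A: The optimised structure has a single imaginary frequency of 124i cm-1. Si6-N3 makes up 58% of the stretching of the two forming and breaking bonds in the imaginary mode, and Si6-O9 makes up 42% of the stretching of the two forming and breaking bonds in the imaginary mode.

B: Take the breaking bond.

A: The calculation sets an Si6-N3 distance of 1.79 Å at the reactant end of the path beside an Si6-N3 distance of 2.01 Å at the transition state. The forecast of 2.05 Å for Si6-N3 was 0.04 Å too long, which counts as a hit.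

B: And the bond to oxygen?

A: The computed structures show an Si6-O9 distance of 1.70 Å at the product end of the path and an Si6-O9 distance of 1.89 Å at the transition state. The forecast of 2.02 Å for Si6-O9 was 0.13 Å too long, which counts as a hit.

B: Lengths are one measure. What else is there?

A: Bond orders and charges. By bond order is meant the Wiberg bond order in the IAO basis, by charge the IAO charge, at B3LYP-D3(BJ)/def2-SVP. The bonds to Si6 come with Si6-O9 with a bond order of 0.50 at the transition state and Si6-N3 with a bond order of 0.46. The other pair shows N3-C8 with a bond order of 1.56 and C8-O9 with a bond order of 1.26.

B: How far along does that put each bond?

A: Si6-O9 stands at 61% of its change in bond order, and Si6-N3 stands at 45% of its change in bond order. On average the two forming and breaking bonds stand at 53% of their change in bond order, with a synchronicity of 0.85 at the transition state.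

B: So where on the path does the saddle point lie?

A: The blind forecast that the transition state would be central holds: the saddle point is central.

B: Does charge shift between the atoms on the way there?

A: The silicon atom offers Si6 with a charge of 0.89 e at the reactant end of the path and Si6 with a charge of 0.94 e at the transition state. The nitrogen atom offers N3 with a charge of -0.43 e at the reactant end of the path and N3 with a charge of -0.34 e at the transition state. The oxygen atom offers O9 with a charge of -0.48 e at the reactant end of the path and O9 with a charge of -0.53 e at the transition state.

B: That leaves the energies.

A: Barriers are counted from the minimum at the reactant end of the path; unless something else is named they are given in electronic energy, in the gas phase, at ωB97M-V/def2-TZVP//B3LYP-D3(BJ)/def2-SVP. The step comes with a 3.7 kcal/mol reaction energy in electronic energy between the minima at the two ends of the path at ωB97M-V/def2-TZVP//B3LYP-D3(BJ)/def2-SVP in the gas phase.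

B: And the climb itself?

A: The calculation gives a barrier in electronic energy above the minimum at the reactant end of the path at ωB97M-V/def2-TZVP//B3LYP-D3(BJ)/def2-SVP in the gas phase that comes to 9.4 kcal/mol. The blind forecast of 22.0 kcal/mol for the barrier in electronic energy above the minimum at the reactant end of the path at ωB97M-V/def2-TZVP//B3LYP-D3(BJ)/def2-SVP in the gas phase was 12.6 kcal/mol too high.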